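`F/[CH:2]=[CH:9]/[CH:1]=[CH2:4].Clc1ccccc1[CH:3]=[O:8]`

One thing changes. The group on C3 is 2-chlorophenyl in one reaction and 2-methoxyphenyl in the other. Everything else stays. The diene `C=C/C=C/F` meets the aldehyde `O=Cc1ccccc1Cl` in one member and the aldehyde `COc1ccccc1C=O` in the other. I write the first reaction out with its labels: `F/[CH:2]=[CH:9]/[CH:1]=[CH2:4].Clc1ccccc1[CH:3]=[O:8]>>F[C@@H:2]1[CH:9]=[CH:1][CH2:4][C@H:3](c2ccccc2Cl)[O:8]1`. Now the second, with its own labels: `F/[CH:2]=[CH:9]/[CH:1]=[CH2:4].COc1ccccc1[CH:3]=[O:8]>>COc1ccccc1[C@@H:3]1[CH2:4][CH:1]=[CH:9][C@H:2](F)[O:8]1`.

I read the labels. C3 is the aldehyde carbon, double-bonded to O8. C4 is the methylene end of the diene. C2 is the other end, and it carries the fluorine. C4-C3 forms. C2-O8 forms. The new ring holds six atoms: O8, C2, C9, C1, C4 and C3. In the drawing, C1-C9 rises to a double bond. C4-C1 drops to a single bond. C9-C2 drops to a single bond. C3-O8 drops to a single bond.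

Now I place the change. The varied group is bonded directly to C3, and C3 gains a bond, so the change sits on a reacting atom. The chlorine or the methoxy group stands on the ring carbon next to the one bonded to C3, one step further off.

I set my questions down. How high is each barrier? What happens at C4-C3, the new bond on the carbon that carries the group? What happens at C2-O8, across the ring? Where does each reaction end?

Energies need a convention, and I fix it here. The setting, unless another is named: electronic energy, ωB97M-V/def2-TZVP//B3LYP-D3(BJ)/def2-SVP, the gas phase, with a barrier measured from the separated molecules. The barrier question comes up at once: going from the 2-chlorophenyl member to the 2-methoxyphenyl member raises the barrier in electronic energy above the separated molecules at ωB97M-V/def2-TZVP//B3LYP-D3(BJ)/def2-SVP in the gas phase by 1.3 kcal/mol, from 19.5 kcal/mol to 20.8 kcal/mol.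

On to the transition states. In each member the reacting atoms form a ring of six atoms, and the shape is endo. I need my terms for atoms and bonds. Charges are IAO charges and bond orders are Wiberg bond orders in the IAO basis, at B3LYP-D3(BJ)/def2-SVP. As for the place on the path, the transition state is central in both members.

I take C4-C3 now, then C2-O8, then the charges on the four atoms that make those bonds. How do the two members compare there? The two members are about the same in the C4-C3 distance, the C2-O8 distance, the charge on C4, the charge on C2, the charge on C3 and the charge on O8, all at the transition state.

I move on to the products, with the ring closed in each. For the end of the step, the reaction energy in electronic energy between the separate, relaxed molecules of the two sides at ωB97M-V/def2-TZVP//B3LYP-D3(BJ)/def2-SVP in the gas phase for the 2-methoxyphenyl member, -29.8 kcal/mol, is higher than that for the 2-chlorophenyl member, -30.9 kcal/mol.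

One pair of barriers remains, from the method behind the optimised structures. The barrier in electronic energy above the separated molecules at B3LYP-D3(BJ)/def2-SVP in the gas phase for the 2-methoxyphenyl member, 16.2 kcal/mol, is higher than that for the 2-chlorophenyl member, 14.4 kcal/mol.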